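The first thought on seeing the two structures would be of a matched pair. The step as drawn is `CS(=O)(=O)[N:5]=[N+:7]=[N-:8].CC(=O)N[CH:2]=[CH2:1]>>CC(=O)N[C@@H:2]1[N:5](S(C)(=O)=O)[N:7]=[N:8][CH2:1]1`. The step drawn here, read from left to right, is a 1,3-dipolar cycloaddition of an azide to an alkene. Partner A is `CS(=O)(=O)[N:5]=[N+:7]=[N-:8]`, which bears N5, N7 and N8, and partner B is `[CH2:1]=[CH:2]NC(C)=O`, which bears C1 and C2.

N5 is the azide nitrogen that carries the methanesulfonyl group, and N8 is the far end of the azide. C2 is the alkene carbon that carries the acetamido nitrogen, and C1 is the bare methylene end. Two bonds form, N5-C2 and N8-C1, and a five-membered ring closes that holds N5, N7, N8, C1 and C2. C2-C1 drops to a single bond. N5-N7 drops to a single bond as well. The acetamido group and the methyl group on sulfur stay as they are in the drawing.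

The forecaster reasoned that the sulfonyl group would drain electron density from the azide and leave N8 hungry for electrons. It reasoned that the amide nitrogen would push electron density onto C1. The forecaster concluded that N8-C1 should be the shorter forming bond at the transition state. The forecaster argued that N5-C2 should trail because N5 and C2 would have little to offer each other until the first bond had drawn the two molecules together. The forecaster thought that the barrier should not be very low because the carbonyl would share the lone pair of the amide nitrogen. It argued that the sulfonyl group and the electronic match should still bring the barrier below that of an azide and an alkene with no such groups. The forecaster assumed that the price of bringing two separate molecules together would also count. The forecaster judged that the transition state should be central.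

Now the optimised saddle point, starting with the contact at the methylene end. Here the structure has an N8-C1 distance of 2.06 Å at the transition state. The forecast of 2.05 Å for N8-C1 proved 0.01 Å too short, which counts as a hit. At the sulfonyl end of the azide the calculation has an N5-C2 distance of 2.30 Å. The forecast of 2.45 Å for N5-C2 proved 0.15 Å too long, which counts as a hit. For scale, the finished ring has an N5-C2 distance of 1.48 Å at the product end of the path and an N8-C1 distance of 1.47 Å.

Distance is one way to judge a bond, and its order is another: bond orders are Wiberg bond orders in the IAO basis and charges are IAO charges, at B3LYP-D3(BJ)/def2-SVP. The saddle point carries a bond order of 0.41 for N8-C1 at the transition state and a bond order of 0.22 for N5-C2. Among the bonds already present in the reactants, the same structure has a bond order of 1.34 for N5-N7, a bond order of 1.49 for C2-C1 and a bond order of 2.10 for N7-N8. N8-C1 stands at 41% of its change in bond order, and N5-C2 stands at 24% of its change in bond order. The two forming bonds have made 32% of their change in bond order on average. The blind forecast that the transition state would be central does not hold: the saddle point is early.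

As for the course of the reaction, the path has a single stage. Along the path N8-C1 changes before N5-C2. The saddle point has a synchronicity of 0.74 at the transition state. What passes between the two molecules by then? Partner B has given up 0.21 e of charge at the transition state, and partner A has taken up 0.21 e of charge at the transition state.

Now for what the step costs. Unless something else is named, an energy here is a free energy (harmonic, 1 atm) at M06-2X/def2-TZVP on geometries from B3LYP-D3(BJ)/def2-SVP in the gas phase and a barrier is counted from the separated molecules. The two ends of the step are linked by a reaction energy that comes to -6.6 kcal/mol between the separate, relaxed molecules of the two sides, in free energy (harmonic, 1 atm) at M06-2X/def2-TZVP//B3LYP-D3(BJ)/def2-SVP in the gas phase. Next, the orbitals that face each other across the gap between the molecules. Partner B brings the HOMO of partner B at -6.3 eV at B3LYP-D3(BJ)/def2-SVP, and partner A brings the LUMO of partner A at -2.1 eV at B3LYP-D3(BJ)/def2-SVP. The gap from the HOMO of partner B to the LUMO of partner A at B3LYP-D3(BJ)/def2-SVP, 4.2 eV, is smaller than the gap from the HOMO of partner A to the LUMO of partner B at B3LYP-D3(BJ)/def2-SVP, 8.0 eV.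

What does it take to bend each molecule into shape? The electronic distortion energy of partner B at B3LYP-D3(BJ)/def2-SVP in the gas phase, 10.7 kcal/mol, is smaller than that of partner A, 30.0 kcal/mol. Against that bending stands an electronic interaction energy of -32.2 kcal/mol between the two distorted partners at the transition state at B3LYP-D3(BJ)/def2-SVP in the gas phase. Bending and contact meet in the electronic climb, which comes out as a barrier of 8.5 kcal/mol above the separated molecules, in electronic energy at B3LYP-D3(BJ)/def2-SVP in the gas phase. On the free-energy scale the step has a barrier of 35.9 kcal/mol above the separated molecules, in free energy (harmonic, 1 atm) at M06-2X/def2-TZVP//B3LYP-D3(BJ)/def2-SVP in the gas phase. The blind forecast of 22.0 kcal/mol for the barrier in free energy (harmonic, 1 atm) above the separated molecules at M06-2X/def2-TZVP//B3LYP-D3(BJ)/def2-SVP in the gas phase proved 13.9 kcal/mol too low.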